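`FC(F)(F)[C:1]#[N+:5][S-:7].CN(C)C(=O)[C:4]#[N:8]`

How far along its path does the saddle point of this step lie, and how does that position stand among the steps of its class?

The trifluoromethyl group sits directly on C1 in the nitrile sulfide `FC(F)(F)[C:1]#[N+:5][S-:7]`, and its three fluorine atoms are carried by the carbon next to C1. C1 has a triple bond to N5, which carries a formal positive charge. N5 is joined to S7, which carries a formal negative charge and bears nothing further. N5 itself bears no group beyond its bonds to C1 and S7. In the nitrile `CN(C)C(=O)[C:4]#[N:8]` the dimethylamide group sits on C4: C4 is bonded to the carbonyl carbon, and that carbon carries the oxygen and an amide nitrogen with two methyl groups. C4 has a triple bond to N8, and N8 stands at the end of the molecule with no group of its own. Neither C4 nor N8 carries a formal charge. The product is `CN(C)C(=O)[c:4]1[s:7][n:5][c:1](C(F)(F)F)[n:8]1`.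

As drawn, from left to right, this step is a 1,3-dipolar cycloaddition of a nitrile sulfide to a nitrile.

The two ends of the nitrile sulfide are C1 and S7, and the two atoms of the cyano group are C4 and N8. Two bonds form. C1-N8 joins the carbon bearing the trifluoromethyl group to the nitrile nitrogen, and S7-C4 joins the sulfur to the carbon bearing the dimethylamide group. No bond breaks as drawn. C1-N5 is drawn triple in the nitrile sulfide and as a ring bond in the product. N8-C4 is drawn triple in the nitrile and as a ring bond in the product. The formal charges on N5 and S7 are gone from the product as drawn. The product's atoms C4, S7, N5, C1 and N8 make up a five-membered ring, and the sulfur-nitrogen bond of the nitrile sulfide stays in it. In the product the trifluoromethyl group stands on C1, between N5 and N8, and the dimethylamide group stands on C4, between S7 and N8. Both groups stay on their carbon atoms from one end of the step to the other.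

A bond's progress is the share made of its change in Wiberg bond order from end to end of the path; the energies, electronic, in the gas phase, at B3LYP-D3(BJ)/def2-SVP, count from the complex of the two partners. The barrier comes to 10.6 kcal/mol, the reaction energy to -55.1 kcal/mol. At the saddle point C1-N8 measures 2.29 Å (bond order 0.18) and S7-C4 measures 2.56 Å (bond order 0.24). At the saddle point the two forming bonds have come 17% of their way on the mean; its class, 61 steps computed alike, has a median of 19%, with eight of ten from 17% to 22%: this step lies at the lower edge of that span, within a point of its end. These steps split at their median reaction energy, -51.8 kcal/mol: the more downhill half has its saddle points at a median of 18%, the other half at 20%: in this class the bonds have come less far at the saddle points of the more downhill steps; this step is of the more downhill half. Three classes, computed alike and ordered by their median reaction energies, each with that median and, behind it, the median of how far the bonds have come at its saddle points: this step's own class, 61 steps: -51.8 kcal/mol, 19%; 65 steps of the kind a 1,3-shift of boron from carbon to oxygen in an alpha-boryl ketone: -15.1 kcal/mol, 51%; 224 steps of the kind a retro-Diels-Alder loss of an alkyne from a 7-oxanorbornadiene to a furan: +11.2 kcal/mol, 60%. In this step's class the bonds have come within 3 points of the class's median in eight of ten or more of the steps: so much to allow for on a next step of the class; less far the more downhill that next step is.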